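Both reactions share one reacting frame, as drawn for the 2-furyl member: `C[C:7]#[N+:6][C-:9](c1ccco1)[CH:10]=[C:1](C)[CH3:4]>>C/[CH:7]=[N:6]/[C:9](c1ccco1)=[CH:10]\[C:1](C)=[CH2:4]`. C4 is one of the two methyl carbons on C1, and C7 is the carbon bonded to N6. H4 moves from one of these carbons to the other: H4-C4 breaks and H4-C7 forms. In the same step C4-C1 rises to a double bond, C1-C10 drops to a single bond, C10-C9 rises to a double bond and N6-C7 drops from a triple to a double bond. The same atoms take part in the 2-chlorophenyl member, `CC#[N+][C-](C=C(C)C)c1ccccc1Cl`.

The one difference is the group on C9. The 2-furyl group is a five-membered ring with one oxygen; the 2-chlorophenyl group is a six-membered carbon ring with chlorine on the carbon next to the point of attachment. C9 carries neither of the bonds to H4. N6 stands between C9 and C7, while C10 and C1 stand between C9 and C4. What does the exchange on C9 do to the barrier? Does it touch H4-C7, H4-C4, or neither? Where does each step end?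

The energies come first. Unless the sentence names something else, read every energy as electronic energy at ωB97M-V/def2-TZVP on geometries from B3LYP-D3(BJ)/def2-SVP in the gas phase and every barrier as measured from the reactant at its lowest located minimum. For the barrier, from the 2-furyl member to the 2-chlorophenyl member the barrier in electronic energy above the reactant at its lowest located minimum at ωB97M-V/def2-TZVP//B3LYP-D3(BJ)/def2-SVP in the gas phase goes up by 1.4 kcal/mol, from 14.2 kcal/mol to 15.6 kcal/mol.

The transition states come next. Charges are IAO charges and bond orders are Wiberg bond orders in the IAO basis, at B3LYP-D3(BJ)/def2-SVP. N6 alone separates C9 from C7, and the inquiry starts at that end of the path of H4, with H4-C7, then turns to H4-C4. How far has each come in the two members? In the calculation, H4-C4 and H4-C7 are about equally far along at the transition state of the 2-furyl member, and H4-C4 and H4-C7 are about equally far along at the transition state of the 2-chlorophenyl member. As for the place on the path, the transition state is central in both members. Across the quantities that describe the transfer of H4, the two members are about the same in the mean share of their change in bond order that the two forming and breaking bonds have made, the charge on H4, the charge on C4, the charge on C7 and the synchronicity, all at the transition state.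

The step ends at `C=C(C)/C=C(\N=C\C)c1ccco1` for the 2-furyl member and at `C=C(C)/C=C(\N=C\C)c1ccccc1Cl` for the 2-chlorophenyl member. Between these two end points, the reaction energy in electronic energy between the reactant and the product, each at its lowest located minimum at ωB97M-V/def2-TZVP//B3LYP-D3(BJ)/def2-SVP in the gas phase for the 2-furyl member, -25.2 kcal/mol, and that for the 2-chlorophenyl member, -25.6 kcal/mol, are about the same.

The barriers can also be read at the level that supplied the geometries, where the barrier in electronic energy above the reactant at its lowest located minimum at B3LYP-D3(BJ)/def2-SVP in the gas phase for the 2-furyl member, 11.2 kcal/mol, is lower than that for the 2-chlorophenyl member, 12.3 kcal/mol.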